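`N[CH2:3][CH:4]1C[CH:2]1[CH:1]=[CH2:8]`

An amino group on C3, a three-membered ring on its neighbour C4, a vinyl group on that ring at C2: that is what you can read off the step as drawn, `N[CH2:3][CH:4]1C[CH:2]1[CH:1]=[CH2:8]>>N/[CH:3]=[CH:4]/C/[CH:2]=[CH:1]\[CH3:8]`. The bonds that change in this step: a carbon-hydrogen bond forms, a carbon-carbon bond breaks, a carbon-hydrogen bond breaks, two carbon-carbon single bonds become double bonds and a carbon-carbon double bond becomes a single bond; the members of its class, steps that start from one molecule, drawn from two public data sets and recomputed here, share this pattern. The sorting looks at the changing bonds and at which of them share an atom, at nothing beyond in the molecule; the members hold up to 10 non-hydrogen atoms.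

What stands at each reacting atom? C3 carries the amino group and two hydrogens, and one of those hydrogens is H3. C4 and C2 each bear one hydrogen, and the third corner of their ring is an unlabelled methylene carbon. C1 and C8 are the vinyl group, with C8 as its methylene end. Which bonds change? C3-H3 breaks and C8-H3 forms. C4-C2 breaks, and the three-membered ring opens. C3-C4 rises to a double bond, C2-C1 rises to a double bond, and C8-C1 drops to a single bond. At the saddle point the reacting atoms form a ring of six atoms: H3, C3, C4, C2, C1 and C8. What is new in the product? You now have an open chain with two double bonds, linked by the unlabelled methylene carbon; C3 bears the amino group and one hydrogen, and C8 is a methyl group.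

One level throughout, B3LYP-D3(BJ)/def2-SVP, gas phase, geometries and harmonic frequencies included; in this class one molecule passes through the saddle point; each barrier is taken from the minimum at the reactant end of the path. The energy that vibrations keep at absolute zero, the zero-point energy, differs between starting point and saddle point: that difference is added to the electronic barrier. In electronic energy the barrier is 33.3 kcal/mol, with zero-point energy 29.8 kcal/mol: this step's correction comes to -3.5 kcal/mol. The class is counted over 41 steps: their median correction is -4.3 kcal/mol, and four in five of them fall between -5.2 kcal/mol and -3.6 kcal/mol; the step told here lies over that range. To estimate a further step of this class, take 4.3 kcal/mol off its electronic barrier and expect to be within 0.9 kcal/mol, as for at least four in five counted steps. What the median correction gives here, 29.0 kcal/mol, misses the computed 29.8 kcal/mol by 0.8 kcal/mol: inside the margin; the margin is the longer of that range's two sides from the median, so a step beyond the end nearer the median can still lie inside it.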